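`C=C[N:11]=[CH2:6].[OH:4][CH2:7][CH2:2][CH3:8]`

Start with the two partners as drawn. One has a vinyl group on a nitrogen, N11, and that nitrogen is double-bonded to a methylene end, C6. The other is a straight three-carbon alcohol. Its hydroxyl hydrogen H4 sits on O4, O4 sits on the methylene carbon C7, C7 is joined to the middle carbon C2, and C2 is joined to the methyl carbon C8, which carries H8. Nothing else hangs on the chain, and the vinyl group stands next to the reacting nitrogen.

The scheme is `C=C[N:11]=[CH2:6].[OH:4][CH2:7][CH2:2][CH3:8]>>[O:4]=[CH2:7].[CH2:8]=[CH2:2].C=C[NH:11][CH3:6]`.

Now go through it atom by atom. C7 and O4 leave as `[CH2:7]=[O:4]`, C2 and C8 leave as `[CH2:8]=[CH2:2]`, and the nitrogen partner ends as `C=C[NH:11][CH3:6]`, with its vinyl group still in place. N11 takes H4 and C6 takes H8, so the methylene end becomes a methyl group on nitrogen. Two bonds form: H4-N11 and H8-C6. Three bonds break: O4-H4, C8-H8 and C7-C2. C7-O4 rises to a double bond, C2-C8 rises to a double bond, and C6-N11 drops to a single bond. At the transition state the reacting atoms make a ring of eight atoms.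

That is a lot of bookkeeping for one drawn step, and it leaves three things open. How high is the barrier? Where along the path does the transition state lie? And do these bonds change together or one after the other?

For the numbers that come, unless something else is named, an energy here is an electronic energy at B3LYP-D3(BJ)/def2-SVP in the gas phase, and a barrier is counted from the complex of the two partners. Also, the bond orders are of Wiberg's kind, in the IAO basis and the charges are IAO charges.

The bonds to watch are the two that form on H4 and H8 and the three that break, with C7-C2 the one that cuts the chain. In the calculation, 1% into the stretch of the path in which the bonds change, the electronic energy at B3LYP-D3(BJ)/def2-SVP in the gas phase stands at 15.4 kcal/mol above the complex of the two partners; H8-C6 is 1.83 Å long (bond order 0.06), H4-N11 is 1.66 Å long (0.14), C8-H8 is 1.09 Å long (0.91), C7-C2 is 1.54 Å long (1.00), O4-H4 is 0.98 Å long (0.74).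

The next place to look is the top of the climb. The transition state comes at 54% of the stretch of the path in which the bonds change, and judged by how far the bond changes have come, the transition state is late. The calculation puts that top at a 64.0 kcal/mol barrier in electronic energy above the complex of the two partners at B3LYP-D3(BJ)/def2-SVP in the gas phase, and right next to it stands a 76.8 kcal/mol barrier in electronic energy above the complex of the two partners at ωB97M-V/def2-TZVP//B3LYP-D3(BJ)/def2-SVP in the gas phase.

Now the sequence. Does the hydrogen on oxygen move in step with the cutting of the chain, or does one of them go ahead? Along the path O4-H4 and H4-N11 change together. Along the path O4-H4 changes before C8-H8, and along the path O4-H4 changes before C7-C2. Among the three bonds that break, O4-H4 reaches half of its change at 35% of the stretch of the path in which the bonds change, C8-H8 reaches half of its change at 50% of that stretch, and C7-C2 reaches half of its change at 63% of that stretch.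

Past the top, look at the same five bonds again, and above all at what remains of the link between the two halves of the alcohol. There, 75% into the stretch of the path in which the bonds change, the electronic energy at B3LYP-D3(BJ)/def2-SVP in the gas phase stands at 55.6 kcal/mol above the complex of the two partners; H8-C6 is 1.10 Å long (bond order 0.83), H4-N11 is 1.02 Å long (0.82), C8-H8 is 1.69 Å long (0.11), C7-C2 is 1.99 Å long (0.31), O4-H4 is 1.78 Å long (0.07).

The point at 75% of that stretch is not the path's end: its energy stands 35.4 kcal/mol above the minimum at the product end of the path. The reaction as drawn has a reaction energy in electronic energy between the minima at the two ends of the path at B3LYP-D3(BJ)/def2-SVP in the gas phase that comes to 20.2 kcal/mol.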